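`Fc1c(F)c(F)c([C:2]#[CH:4])c(F)c1F.C[B:3](Cl)[Cl:6]`

Two bonds have to be made and one broken in this step: C2-B3 forms, C4-Cl6 forms, and B3-Cl6 breaks. The reaction as drawn is `Fc1c(F)c(F)c([C:2]#[CH:4])c(F)c1F.C[B:3](Cl)[Cl:6]>>C[B:3](Cl)/[C:2](c1c(F)c(F)c(F)c(F)c1F)=[CH:4]\[Cl:6]`. As drawn, from left to right, this step is a haloboration of an alkyne, boron and the halogen adding to one side over four centres.

On the left stand two molecules. One partner is the alkyne, in which C2 and C4 are joined by a triple bond; C4 is the terminal carbon and carries a hydrogen, while C2 carries a benzene ring with five fluorine atoms on it. The other partner holds B3, which carries a methyl group and two chlorine atoms, one of them Cl6. On the right stands a single molecule. There B3 keeps its methyl group and its other chlorine atom and is bound to C2, Cl6 is bound to C4, and the pair C2-C4 is drawn with a double bond. C4 still carries its hydrogen, and C2 still carries the ring. So the atom Cl6 passes from boron to the terminal carbon, while boron itself takes the carbon that holds the ring.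

Two conventions apply to all that comes next. Throughout, energies are given in electronic energy at B3LYP-D3(BJ)/def2-SVP in the gas phase and a barrier is counted from the complex of the two partners, unless something else is named. Here bond orders are Wiberg bond orders in the IAO basis and charges are IAO charges. As to the overall shape of the reaction, the path has a single stage.

Where on the path does the transition state lie? The transition state comes at 33% of the stretch of the path in which the bonds change. The climb to that saddle point comes out as a 27.6 kcal/mol barrier above the complex of the two partners, in electronic energy at B3LYP-D3(BJ)/def2-SVP in the gas phase. Beside it stands a 28.4 kcal/mol barrier above the complex of the two partners, in electronic energy at ωB97M-V/def2-TZVP//B3LYP-D3(BJ)/def2-SVP in the gas phase.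

How far have the three bonds come at that saddle point? The three forming and breaking bonds have made 41% of their change in bond order at the transition state, on average: by that measure (under 40% early, over 60% late) it is central; where it lies on the way, in per cent of the stretch, is another measure. And which of the two new bonds, C2-B3 or C4-Cl6, has come further there? C2-B3 is further along than C4-Cl6 at the transition state. How does C2-B3 compare with the bond that has to break, B3-Cl6? At the transition state, C2-B3 is further along than B3-Cl6.

Do the two bonds at Cl6, C4-Cl6 and B3-Cl6, change side by side or one after the other? Along the path C4-Cl6 and B3-Cl6 change together. On the scale of the stretch, C4-Cl6 has made half of its change by 42% of the stretch of the path in which the bonds change, and B3-Cl6 has made half of its change by 44% of that stretch. And the bond from boron to C2? C2-B3 has made half of its change by 29% of that stretch.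

Turning to the bonds around Cl6 and the boron atom B3, the point at 50% of the stretch of the path in which the bonds change has an electronic energy at B3LYP-D3(BJ)/def2-SVP in the gas phase of 20.5 kcal/mol above the complex of the two partners, with 1.61 Å for C2-B3 (bond order 0.80), 2.09 Å for C4-Cl6 (0.73), 2.13 Å for B3-Cl6 (0.52). The same three bonds, C2-B3, C4-Cl6 and B3-Cl6, are the ones to read at the next point, where the point at 98% of that stretch has an energy of -2.9 kcal/mol, with 1.58 Å for C2-B3 (bond order 0.91), 1.77 Å for C4-Cl6 (1.02), 2.76 Å for B3-Cl6 (0.09). From the point at 98% of that stretch the energy has 8.5 kcal/mol yet to fall to the minimum at the product end of the path. The calculation gives a -11.4 kcal/mol reaction energy between the minima at the two ends of the path, in electronic energy at B3LYP-D3(BJ)/def2-SVP in the gas phase.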